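Start with the groups next to the metal, in this step: `[Rh+2:4]<-1<-2<-3<-4([O:6]C(C)=[O:5])(<-[n:1]5c(nc(Nc6n[nH]c(C)c6)c6c5c(ccc6)OC)-c5[cH:3]cccc5)<-[cH]5[cH-]1[cH]2[cH]3[cH]45>>[Rh+2:4]1<-2<-3<-4<-5(<-[n:1]6c7c(c(Nc8cc([nH]n8)C)nc6-c6cccc[c:3]61)cccc7OC)(<-[cH]1[cH]5[cH]2[cH]3[cH-]41)<-[O:6]=C(C)[OH:5]`

In the starting complex Rh4 holds cyclopentadienyl and acetate. O6 is the acetate oxygen on the metal, and O5 hangs free. The third neighbour is N1, a ring nitrogen of a quinazoline. The carbon beside N1 carries a phenyl ring whose ortho carbon is C3. A methoxy group sits on the benzo ring on the N1 side, and at the other end of the quinazoline an amino link ties on a methylpyrazole. At the start C3 is within reach of Rh4, a contact that is not drawn. The step is a carbon-hydrogen cleavage at rhodium in which a bound carboxylate takes the hydrogen. In the drawing Rh4-C3 and H3-O5 form while C3-H3 breaks. At the end, Rh4, N1 and C3 belong to a five-membered metal ring, and acetic acid stays on through O6. The neural network potential OrbMol v2 provided both geometries and energies.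

The forecast was made blind: the forecaster had the structures, the kind of step and a remark on the starting form, and no number. It read the plain cyclopentadienyl ring as leaving the cationic rhodium centre more electrophilic and better able to hold the arene than a fully methylated ring would. It reasoned that N1 steered the metal to the ortho position and that the contact at C3 had already paid for bringing the arene in, which left a concerted six-membered transfer with O5 pulling H3 while O6 stayed on the metal. From such a pre-organised minimum it looked for a modest climb, helped by the charge and the well-placed basic acetate. It still worried that closing the five-membered ring needed the phenyl to approach coplanarity with the quinazoline, while the methoxy group beside N1 crowded the metal. It judged the overall change almost thermoneutral, a strong metal-acetate bond traded for a metal-aryl bond, tipped slightly downhill by relief of the strained contact and possible hydrogen bonding. For the saddle point it pictured a fairly central structure with the metal-carbon bond well developed and C3-H3 clearly stretched.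

Now the calculation, geometry first. At the start Rh4-C3 is 2.48 Å, at the saddle point 2.19 Å, at the end 2.01 Å. The guess for Rh4-C3 in the transition structure, 2.18 Å, was 0.01 Å too short. At the start C3-H3 is 1.09 Å, at the saddle point 1.27 Å. The guess for C3-H3 at the saddle, 1.35 Å, lay 0.08 Å too long. H3-O5 is 1.39 Å in the transition structure and 0.98 Å at the end. The transfer ring at the saddle point runs through six atoms: Rh4, C3, H3, O5, the acetate carbon and O6. At the saddle point the angle C3-H3-O5 comes to 168°. Rh4-O6 measures 2.08 Å in the transition state, against 2.03 Å at the start and 2.15 Å at the end. The angle N1-Rh4-C3 is 78° in the transition structure and 79° at the end. At the saddle point the angle O6-Rh4-C3 comes to 98°.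

On to the energies. OrbMol v2 was fitted to ωB97M-V/def2-TZVPD, and a small network trained at this level on similar steps corrected the electronic energies. The complex carries a single positive charge, and the counterion was left out. The measure is gas-phase electronic energy, from the starting minimum. The step has to clear a 7.1 kcal/mol barrier. The path started from one starting conformer. For the barrier the forecast came to 10.0 kcal/mol, 2.9 kcal/mol too high. Opening the carboxylate chelate comes before this step and is not in the barrier. Counted from the start, the final form is 15.1 kcal/mol lower. That leaves a barrier of 22.2 kcal/mol for the way back. The guess of -1.5 kcal/mol for end minus start proved 13.6 kcal/mol too high. Electronic energies contain no zero-point energy, and a hydrogen moves in this step.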